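A: On seeing `C[C:1]1=[CH:2][CH:8]=[CH:3][C@@H:4]1[SiH3:6]>>C[C@@:1]1([SiH3:6])[CH:2]=[CH:8][CH:3]=[CH:4]1`, the forecaster thought that the silyl group would leave C4 for the neighbouring ring carbon C1.

B: What can be read off the drawing?

A: The ring has five carbons. In the reactant C4 is the saturated carbon and carries the silyl group, while C1 carries the methyl group and is bonded to C4. In the product C1 is the saturated carbon, with both the methyl and the silyl group on it. Si6-C1 forms and Si6-C4 breaks. C4-C3 and C2-C8 rise to double bonds, and C1-C2 and C8-C3 drop to single bonds.

B: Does the step have a name?

A: The step drawn here, read from left to right, is a [1,5]-sigmatropic shift of a silyl group around a cyclopentadiene ring.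

B: What did the forecaster make of the barrier?

A: It reasoned that a large, polarizable silicon could take up electron density from the ring in its vacant orbitals. The forecaster expected silicon to bridge C1 and C4 comfortably, and it judged the barrier from that ease.

B: And the two partial bonds?

A: The forecaster expected both to be stretched beyond a normal silicon-carbon bond. It expected the methyl group on C1 to hold silicon off, which would leave Si6-C1 a little longer than Si6-C4.

B: What look did it give the transition state?

A: Silicon should bridge the two carbons roughly equally, and the forecaster judged the transition state central.

B: Now the calculation. What does the path look like?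

A: The path has a single stage, and the saddle point has a single imaginary frequency of 342i cm-1.

B: Take the bond that breaks.

A: The optimised reactant has Si6-C4 at 1.92 Å at the reactant end of the path. The saddle point has Si6-C4 at 2.16 Å at the transition state. The forecast of 2.18 Å for Si6-C4 came out 0.02 Å too long, which counts as a hit.

B: And the bond that forms?

A: The optimised product has Si6-C1 at 1.93 Å at the product end of the path. The saddle point has Si6-C1 at 2.16 Å at the transition state. For this bond, the forecast of 2.25 Å for Si6-C1 came out 0.09 Å too long, which counts as a hit. Side by side, Si6-C1 at the transition state, 2.16 Å, and Si6-C4, 2.16 Å, are about the same.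

B: How far have the two bonds come at that point?

A: The charges are IAO charges and the bond orders are of Wiberg's kind, in the IAO basis, at B3LYP-D3(BJ)/def2-SVP. The calculation has Si6-C1 with a bond order of 0.42 at the transition state and Si6-C4 with a bond order of 0.43. Si6-C1 has made 52% of its change in bond order, and Si6-C4 has made 50% of its change in bond order.

B: What about the bonds of the ring?

A: The saddle point has C4-C3 with a bond order of 1.34 and C2-C8 with a bond order of 1.45. Beside them stand C1-C2 with a bond order of 1.31 and C8-C3 with a bond order of 1.44.

B: Does the motion over the saddle point add anything?

A: Si6-C1 makes up 50% of the stretching of the two forming and breaking bonds in the imaginary mode, and Si6-C4 makes up 50% of the stretching of the two forming and breaking bonds in the imaginary mode. On average the two forming and breaking bonds stand at 51% of their change in bond order at the transition state. The blind forecast that the transition state would be central holds: the transition state is central.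

B: Then the energies. How do the two ends of the path compare?

A: What follows is free energy (harmonic, 1 atm) at ωB97M-V/def2-TZVP on geometries from B3LYP-D3(BJ)/def2-SVP in the gas phase wherever nothing else is named, with each barrier counted from the minimum at the reactant end of the path. The two ends are separated by a reaction energy of 3.8 kcal/mol in free energy (harmonic, 1 atm) between the minima at the two ends of the path at ωB97M-V/def2-TZVP//B3LYP-D3(BJ)/def2-SVP in the gas phase.

B: Does a polar continuum move the climb?

A: Going from the gas phase to the SMD (solvation model based on density) continuum model of acetonitrile at B3LYP-D3(BJ)/def2-SVP, in electronic energy, moves the barrier, counted from the reactant at its lowest located minimum, by 0.2 kcal/mol, which counts as about the same.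

B: How high is the barrier itself?

A: The barrier in free energy (harmonic, 1 atm) above the minimum at the reactant end of the path in the gas phase, always with the saddle point and the minima on both sides as optimised at B3LYP-D3(BJ)/def2-SVP, comes to 16.0 kcal/mol at B3LYP-D3(BJ)/def2-SVP, 16.2 kcal/mol at B3LYP-D3(BJ)/6-31G(d), 13.4 kcal/mol at M06-2X/def2-TZVP, 15.9 kcal/mol at ωB97X-D/def2-SVP and 14.3 kcal/mol at ωB97M-V/def2-TZVP. The blind forecast of 15.0 kcal/mol for the barrier in free energy (harmonic, 1 atm) above the minimum at the reactant end of the path at ωB97M-V/def2-TZVP//B3LYP-D3(BJ)/def2-SVP in the gas phase came out 0.7 kcal/mol too high, which counts as a hit.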